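How far does the barrier of the step below differ from level to level when the geometries are held fixed?

In `CCC[C:4]#[N+:8][N-:9][C:5](OC)=[CH2:7]>>CCC[C:4]1=[N:8][N:9]=[C:5](OC)[CH2:7]1` the one bond to be made is C4-C7, and no bond is drawn as breaking. Around it the drawn bonds rearrange: C4-N8 goes from triple to double, C5-C7 drops to a single bond, and N9-C5 rises to a double bond. The positive charge on N8 and the negative charge on N9 of the reactant are gone in the product, where C4, N8, N9, C5 and C7 make a ring of five atoms, with the three-carbon chain on C4 and the methoxy group on C5. The step drawn here, read from left to right, is a 1,5-electrocyclisation of an N-vinyl nitrile imine.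

The saddle point and the minima on both sides were optimised at B3LYP-D3(BJ)/def2-SVP, and each other level named below is a single point on those geometries. Two questions stay open. What does going to another level do to the barrier, and by how much? And what is the reaction energy across the same levels?

What follows is electronic energy at B3LYP-D3(BJ)/def2-SVP in the gas phase, with each barrier counted from the reactant at its lowest located minimum, wherever nothing else is named.

The shifts come first. The opening level to visit is B3LYP/6-31G(d): from B3LYP-D3(BJ)/def2-SVP to B3LYP/6-31G(d)//B3LYP-D3(BJ)/def2-SVP the barrier, counted from the reactant at its lowest located minimum, moves by 0.5 kcal/mol: the two values count as about the same; both barriers are in electronic energy in the gas phase. The dispersion term comes next, on the geometry's own basis set: at B3LYP-D3(BJ)/def2-SVP, in electronic energy, the D3(BJ) dispersion term lowers the barrier, counted from the reactant at its lowest located minimum, by 1.4 kcal/mol. Keeping that term and turning to the other basis set, from B3LYP-D3(BJ)/def2-SVP to B3LYP-D3(BJ)/6-31G(d)//B3LYP-D3(BJ)/def2-SVP the barrier, counted from the reactant at its lowest located minimum, falls by 1.9 kcal/mol; both barriers are in electronic energy in the gas phase. Two further functionals close the series. With M06-2X/6-31G(d), from B3LYP-D3(BJ)/def2-SVP to M06-2X/6-31G(d)//B3LYP-D3(BJ)/def2-SVP the barrier, counted from the reactant at its lowest located minimum, moves by 0.5 kcal/mol: the two values count as about the same; both barriers are in electronic energy in the gas phase. With ωB97X-D/def2-SVP, back on the geometry's own basis set, from B3LYP-D3(BJ)/def2-SVP to ωB97X-D/def2-SVP//B3LYP-D3(BJ)/def2-SVP the barrier, counted from the reactant at its lowest located minimum, moves by 0.3 kcal/mol: the two values count as about the same; both barriers are in electronic energy in the gas phase.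

Now the barriers themselves, in the same order of levels. In the calculation, the barrier in electronic energy above the reactant at its lowest located minimum in the gas phase, always with the saddle point and the minima on both sides as optimised at B3LYP-D3(BJ)/def2-SVP, comes to 16.2 kcal/mol at B3LYP-D3(BJ)/def2-SVP, 15.7 kcal/mol at B3LYP/6-31G(d), 17.6 kcal/mol at B3LYP/def2-SVP, 14.3 kcal/mol at B3LYP-D3(BJ)/6-31G(d), 15.7 kcal/mol at M06-2X/6-31G(d) and 15.9 kcal/mol at ωB97X-D/def2-SVP.

Now the reaction energies, level by level in that order. The step opens the series with a reaction energy of -41.5 kcal/mol between the reactant and the product, each at its lowest located minimum, in electronic energy at B3LYP-D3(BJ)/def2-SVP in the gas phase. Next comes a reaction energy of -45.1 kcal/mol between the reactant and the product, each at its lowest located minimum, in electronic energy at B3LYP/6-31G(d)//B3LYP-D3(BJ)/def2-SVP in the gas phase. After it stands a reaction energy of -40.9 kcal/mol between the reactant and the product, each at its lowest located minimum, in electronic energy at B3LYP/def2-SVP//B3LYP-D3(BJ)/def2-SVP in the gas phase. The fourth entry is a reaction energy of -45.7 kcal/mol between the reactant and the product, each at its lowest located minimum, in electronic energy at B3LYP-D3(BJ)/6-31G(d)//B3LYP-D3(BJ)/def2-SVP in the gas phase. For the fifth the calculation has a reaction energy of -51.3 kcal/mol between the reactant and the product, each at its lowest located minimum, in electronic energy at M06-2X/6-31G(d)//B3LYP-D3(BJ)/def2-SVP in the gas phase. The sixth closes the series with a reaction energy of -49.6 kcal/mol between the reactant and the product, each at its lowest located minimum, in electronic energy at ωB97X-D/def2-SVP//B3LYP-D3(BJ)/def2-SVP in the gas phase.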